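Which bonds have to be made and broken in `CC1(C2OCCO2)CC[C:3](=[O+:1][O-:7])CC1>>CC1(C2OCCO2)CC[C:3]2(CC1)[O:1][O:7]2`? One bond has to be made, C3-O7, and none is drawn as broken outright, while C3-O1 drops to a single bond.

The step drawn here, read from left to right, is a closure of a carbonyl oxide to a dioxirane.

Start with the left side. You have a six-membered carbocycle, and one ring carbon bears a methyl group and a dioxolane ring, attached through the carbon between that ring's two oxygens. Across the six-membered ring from that carbon stands C3, flanked by two methylene groups and bearing no hydrogen. C3 carries a double bond to O1, and O1 is bonded in turn to O7. What are the formal charges? O1 is positive and O7 is negative, and the molecule as a whole is neutral.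

Now the right side. What has become of the three reacting atoms? C3, O1 and O7 make up a three-membered ring, and neither oxygen carries a charge. That new ring shares C3 with the six-membered ring: C3 is a spiro centre with four ring bonds, two to carbon and two to oxygen.

The energies are electronic, in the gas phase; one set of geometries, optimised at B3LYP-D3(BJ)/def2-SVP, serves both levels; a reaction energy is the difference between the reactant and the product, each at its lowest located minimum. This step's reaction energy reads -25.4 kcal/mol at M06-2X/def2-TZVP and -24.4 kcal/mol at ωB97M-V/def2-TZVP, a shift of +1.0 kcal/mol. For this class (32 counted steps), the same change of level shifts the reaction energy by +1.3 kcal/mol in the median, by +1.0 kcal/mol to +1.4 kcal/mol in eight of ten; this step is among those counted and lies at the lower end of that span. As to a further step of the class, add 1.3 kcal/mol to the value at M06-2X/def2-TZVP, and the result estimates that step's reaction energy at ωB97M-V/def2-TZVP, allowing 0.3 kcal/mol, that span's farthest reach from its median; that margin is on the change of level alone. For this step the rule yields -25.4 kcal/mol plus 1.3 kcal/mol, that is -24.1 kcal/mol; the value computed at ωB97M-V/def2-TZVP is -24.4 kcal/mol; the difference, 0.3 kcal/mol, is inside the margin; without the median shift the two values lie 1.0 kcal/mol apart.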